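`c1ccc([CH2:7][S:5][S@@:1](C2CC2)=[O:8])cc1`

Look at the drawing with me. C7 carries a phenyl ring and the hydrogen H7, and it is bonded to S5. S5 is bonded to S1, which carries a cyclopropyl ring and the oxygen O8. Here is the step as drawn: `c1ccc([CH2:7][S:5][S@@:1](C2CC2)=[O:8])cc1>>C1CC1[S:1][OH:8].c1ccc([CH:7]=[S:5])cc1`.

As drawn, from left to right, this step is a syn elimination of a thiosulfinate over five centres, giving a thiocarbonyl compound and a sulfenic acid.

What must change? H7-C7 breaks and H7-O8 forms, S5-S1 breaks, S1-O8 drops to a single bond, and C7-S5 rises to a double bond.

What would you predict from these structures alone? You would expect the benzylic hydrogen H7 to be held somewhat weakly. The forecaster reasoned that conjugation of the new carbon-sulfur double bond with the phenyl ring should lower the barrier. It thought the sulfur-sulfur bond intrinsically weak and the sulfinyl oxygen a good internal base. Yet the forecaster argued that the bent hydrogen transfer through five atoms should keep the barrier up.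

For the reaction energy, the forecaster reasoned that the bonds broken should be worth more than the bonds made. The products should then sit above the reactant in electronic energy.

Now, how high is the barrier? Unless something else is named, an energy here is an electronic energy at ωB97M-V/def2-TZVP on geometries from B3LYP-D3(BJ)/def2-SVP in the gas phase and a barrier is counted from the reactant at its lowest located minimum. On that footing the calculation gives a 26.3 kcal/mol barrier at ωB97M-V/def2-TZVP//B3LYP-D3(BJ)/def2-SVP in the gas phase, in electronic energy, above the reactant at its lowest located minimum. The blind forecast of 31.0 kcal/mol for the barrier in electronic energy above the reactant at its lowest located minimum at ωB97M-V/def2-TZVP//B3LYP-D3(BJ)/def2-SVP in the gas phase proved 4.7 kcal/mol too high.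

But is that the only number you can quote for this saddle point? Zero-point energy is the vibrational energy that a molecule keeps even at absolute zero. Include it and you arrive at a 22.7 kcal/mol barrier at ωB97M-V/def2-TZVP//B3LYP-D3(BJ)/def2-SVP in the gas phase, in electronic energy with zero-point energy, above the reactant at its lowest located minimum. Enthalpy comes next, with a 22.4 kcal/mol barrier at ωB97M-V/def2-TZVP//B3LYP-D3(BJ)/def2-SVP in the gas phase, in enthalpy, above the reactant at its lowest located minimum. Free energy brings a 23.3 kcal/mol barrier at ωB97M-V/def2-TZVP//B3LYP-D3(BJ)/def2-SVP in the gas phase, in free energy (harmonic, 1 atm), above the reactant at its lowest located minimum.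

Now keep the geometries and change the method. On the geometries optimised at B3LYP-D3(BJ)/def2-SVP, the saddle point's and those of the minima on both sides, the barrier in electronic energy above the reactant at its lowest located minimum in the gas phase comes to 15.1 kcal/mol at B3LYP-D3(BJ)/def2-SVP, 19.3 kcal/mol at B3LYP/6-31G(d), 20.8 kcal/mol at M06-2X/6-31G(d), 18.8 kcal/mol at ωB97X-D/def2-SVP and 26.3 kcal/mol at ωB97M-V/def2-TZVP.

What of a surrounding medium? Here, the barrier, counted from the reactant at its lowest located minimum, moves by 0.1 kcal/mol on the way from the gas phase into the SMD (solvation model based on density) continuum model of acetonitrile, at B3LYP-D3(BJ)/def2-SVP, in electronic energy: the two values count as about the same.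

Where does the step lead? The path ends on a reaction energy of 16.5 kcal/mol at ωB97M-V/def2-TZVP//B3LYP-D3(BJ)/def2-SVP in the gas phase, in electronic energy, between the minima at the two ends of the path. The products, once apart, come to a reaction energy of 17.0 kcal/mol at ωB97M-V/def2-TZVP//B3LYP-D3(BJ)/def2-SVP in the gas phase, in electronic energy, between the separate, relaxed molecules of the two sides. The blind forecast of 14.0 kcal/mol for the reaction energy in electronic energy between the separate, relaxed molecules of the two sides at ωB97M-V/def2-TZVP//B3LYP-D3(BJ)/def2-SVP in the gas phase proved 3.0 kcal/mol too low.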